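In `COC(=O)[c:1]1nc[cH:2][n:7][n:6]1.[CH:9]#[CH:5]>>COC(=O)[c:1]1nc[cH:2][cH:5][cH:9]1.[N:7]#[N:6]`, the new bonds are C1-C9 and C2-C5, and the bonds lost are C1-N6 and N7-C2. The ring of `COC(=O)[c:1]1nc[cH:2][n:7][n:6]1` has six members, three of them nitrogen, and it carries the ester group. That group stands on C1, one of the two ring carbons that take up the alkyne `[CH:9]#[CH:5]`; the other, C2, carries a hydrogen. N6 and N7 are neighbours in the ring, with N6 bonded to C1 and N7 bonded to C2. Once C1-N6 and N7-C2 are gone, N6 and N7 leave as `N#N`, and C9 and C5 stand in their place in `COC(=O)c1ccccn1`. The ring of that product again has six members, one of them nitrogen.

As drawn, from left to right, this step is a Diels-Alder reaction of a triazine or pyridazine with an alkyne in which dinitrogen leaves in the same kinetic step. From the saddle point the path followed at this level leads down to the aromatic ring and dinitrogen and passes the bicyclic adduct's geometry without stopping at a minimum.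

Between these two ends lies one saddle point. How high is it? From which starting point is that height counted? How strongly does the figure depend on the level of theory and on the surrounding medium?

Read every energy as electronic energy at ωB97M-V/def2-TZVP on geometries from B3LYP-D3(BJ)/def2-SVP in the gas phase unless the sentence names something else, and every barrier as measured from the separated molecules. The calculation assigns the step a barrier of 20.9 kcal/mol at ωB97M-V/def2-TZVP//B3LYP-D3(BJ)/def2-SVP in the gas phase, in electronic energy, above the separated molecules.

That figure has the separated molecules as its zero. The two partners also meet in a complex, the minimum at the reactant end of the path, and this minimum is a starting point of its own. The same saddle point, seen from there, carries a barrier of 25.2 kcal/mol at ωB97M-V/def2-TZVP//B3LYP-D3(BJ)/def2-SVP in the gas phase, in electronic energy, above the complex of the two partners. How far apart do the two zeros lie at the level that supplied the geometries? Counted from the complex of the two partners the barrier in electronic energy at B3LYP-D3(BJ)/def2-SVP in the gas phase is 5.6 kcal/mol higher than counted from the separated molecules. One caution: in a basis of this size each partner borrows the other's basis functions once the two are close, which lowers the complex and the transition state by a few kcal/mol against the separated molecules (basis-set superposition).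

The next variation leaves the structures untouched and changes only the method that prices them. What does that choice do to the count from the separated molecules? Keeping the structures of the saddle point and of the minima on both sides as B3LYP-D3(BJ)/def2-SVP gave them, the barrier in electronic energy above the separated molecules in the gas phase is 17.6 kcal/mol at B3LYP-D3(BJ)/def2-SVP, 17.8 kcal/mol at M06-2X/6-31G(d), 14.1 kcal/mol at PBE0-D3(BJ)/def2-SVP, 20.9 kcal/mol at ωB97X-D/def2-SVP and 20.9 kcal/mol at ωB97M-V/def2-TZVP. Set against the level that supplied the geometries, in electronic energy in the gas phase, the change from B3LYP-D3(BJ)/def2-SVP to M06-2X/6-31G(d)//B3LYP-D3(BJ)/def2-SVP moves the barrier, counted from the separated molecules, by 0.2 kcal/mol, which counts as about the same. The second comparison runs on the same structures: in electronic energy in the gas phase, the change from B3LYP-D3(BJ)/def2-SVP to PBE0-D3(BJ)/def2-SVP//B3LYP-D3(BJ)/def2-SVP lowers the barrier, counted from the separated molecules, by 3.5 kcal/mol. Third in the series, in electronic energy in the gas phase, the change from B3LYP-D3(BJ)/def2-SVP to ωB97X-D/def2-SVP//B3LYP-D3(BJ)/def2-SVP raises the barrier, counted from the separated molecules, by 3.3 kcal/mol.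

A continuum around the molecules is the final variation, and each of two solvents appears under two models. For the first solvent, the barrier, counted from the separated molecules, rises by 1.8 kcal/mol on the way from the gas phase into a conductor-like polarizable continuum model of toluene, at B3LYP-D3(BJ)/def2-SVP, in electronic energy. Its second model gives a figure of its own: the barrier, counted from the separated molecules, rises by 2.7 kcal/mol on the way from the gas phase into the SMD (solvation model based on density) continuum model of toluene, at B3LYP-D3(BJ)/def2-SVP, in electronic energy. For the other solvent, the barrier, counted from the separated molecules, rises by 3.1 kcal/mol on the way from the gas phase into a conductor-like polarizable continuum model of acetonitrile, at B3LYP-D3(BJ)/def2-SVP, in electronic energy, and the barrier, counted from the separated molecules, rises by 3.6 kcal/mol on the way from the gas phase into the SMD (solvation model based on density) continuum model of acetonitrile, at B3LYP-D3(BJ)/def2-SVP, in electronic energy.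

What lies at the end of the path? The step has a reaction energy of -104.3 kcal/mol at B3LYP-D3(BJ)/def2-SVP in the gas phase, in electronic energy, between the minima at the two ends of the path. The calculation also returns a reaction energy of -105.8 kcal/mol at ωB97M-V/def2-TZVP//B3LYP-D3(BJ)/def2-SVP in the gas phase, in electronic energy, between the minima at the two ends of the path.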